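`Br[C:7]#[N+:5][O-:6].O=C(C(F)(F)F)[C:2]1=[CH:9]CCC1`

The ring in which the bonds change has five atoms, C7, N5, O6, C9 and C2, and the drawn step holds them all: `Br[C:7]#[N+:5][O-:6].O=C(C(F)(F)F)[C:2]1=[CH:9]CCC1>>O=C(C(F)(F)F)[C@:2]12CCC[C@H:9]1[O:6][N:5]=[C:7]2Br`. Partner A is `[O-:6][N+:5]#[C:7]Br`, which bears N5, O6 and C7, and partner B is `O=C([C:2]1=[CH:9]CCC1)C(F)(F)F`, which bears C2 and C9. As drawn, from left to right, this step is a 1,3-dipolar cycloaddition of a nitrile oxide to an alkene.

What has to happen? Two bonds form, C7-C2 and O6-C9. C2-C9 drops to a single bond, and C7-N5, drawn triple on the left, is drawn double on the right. What stands on these atoms? Bromine is on C7, a carbonyl group bearing a trifluoromethyl group is on C2, and C9 carries a hydrogen. The alkene of partner B lies in a five-membered carbon ring. The two alkene carbons therefore carry different groups. Does the bond at C2 then run ahead of the bond at C9, or do the two keep pace? Does charge pass from one partner to the other? And what does it cost to bring each partner into shape?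

The saddle point has to be inspected before any of this can be answered. For what comes next, by bond order is meant the Wiberg bond order in the IAO basis, by charge the IAO charge, at B3LYP-D3(BJ)/def2-SVP. The optimised structure has 2.32 Å for C7-C2 and 2.23 Å for O6-C9 at the transition state. The closed ring has C7-C2 at 1.52 Å at the product end of the path and O6-C9 at 1.46 Å. Two different atom pairs are involved, so bond orders are the next thing to ask for. The bond order of C7-C2 at the transition state, 0.22, and that of O6-C9, 0.24, are about the same. C7-C2 has covered 23% of the way to its product bond order at the transition state, and O6-C9 has covered 26% of the way to its product bond order. At the transition state, O6-C9 and C7-C2 are about equally far along, and the calculation assigns a synchronicity of 0.93 at the transition state. Does that balance last over the whole path? Along the path O6-C9 and C7-C2 change together, and the path has a single stage. Where does this point lie between the two ends? The two forming bonds have made 24% of their change in bond order on average at the transition state, and the transition state is early. And the bonds that lose order? The same structure has a C7-N5 bond order of 2.09 at the transition state, a C2-C9 bond order of 1.50 and an O6-N5 bond order of 1.39.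

As for charge passing between the partners, the calculation places a net charge of -0.01 e on partner A at the transition state and a net charge of 0.01 e on partner B at the transition state.

Now the energies. The setting, unless another is named: electronic energy, ωB97X-D/def2-TZVP//B3LYP-D3(BJ)/def2-SVP, the gas phase, with a barrier measured from the complex of the two partners. What is the price of the bending? The electronic distortion energy of partner A at B3LYP-D3(BJ)/def2-SVP in the gas phase, 15.7 kcal/mol, is larger than that of partner B, 3.8 kcal/mol. Against this stands an electronic interaction energy of -17.8 kcal/mol between the two distorted partners at the transition state at B3LYP-D3(BJ)/def2-SVP in the gas phase. How high is the barrier, and how much hangs on the method? Level after level on the same structures (the saddle point and the minima on both sides, from B3LYP-D3(BJ)/def2-SVP), the barrier in electronic energy above the complex of the two partners in the gas phase reads 10.4 kcal/mol at B3LYP-D3(BJ)/def2-SVP, 11.4 kcal/mol at B3LYP-D3(BJ)/def2-TZVP, 10.3 kcal/mol at PBE0-D3(BJ)/def2-SVP, 13.8 kcal/mol at ωB97X-D/def2-SVP and 15.3 kcal/mol at ωB97X-D/def2-TZVP. Where does the step end? The path closes with a -42.6 kcal/mol reaction energy at ωB97X-D/def2-TZVP//B3LYP-D3(BJ)/def2-SVP in the gas phase, in electronic energy, between the minima at the two ends of the path.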